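Notes for later, starting with what sits where in `C1CC1[N+:2](=[CH2:3])[O-:5].CC[C:8](C)=[CH2:7]>>CC[C@@:8]1(C)[CH2:3][N:2](C2CC2)[O:5][CH2:7]1`. N2 carries a cyclopropyl group and the formal positive charge, O5 on N2 carries the formal negative charge, and C3 is a bare methylene end. On the other partner, C7 is also a bare methylene, while C8 bears a methyl and an ethyl group.

The step drawn here, read from left to right, is a 1,3-dipolar cycloaddition of a nitrone to an alkene.

Two bonds form, C3-C8 and O5-C7, and C3-N2 and C8-C7 each drop to a single bond. The product has a five-membered ring of C8, C3, N2, O5 and C7, with C8 as a quaternary centre.

The forecaster reasoned that joining C3 to the substituted C8 would be the harder direction. The forecaster expected C7 to be the more nucleophilic end, so oxygen on C7 would waste the polarity match. The two alkyl groups on C8 should also come close to the nitrone framework at the transition state. The forecaster concluded that the barrier should stand clearly above that of an addition free of these features. The forecaster reasoned that trading two pi bonds for two sigma bonds should make the step strongly downhill. Building the quaternary centre should cost some energy, but the alkyl groups should also stabilise the new saturated framework.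

The setting, unless another is named: electronic energy, ωB97M-V/def2-TZVP//B3LYP-D3(BJ)/def2-SVP, the gas phase, with a barrier measured from the separated molecules.

The climb to the saddle point comes out as a barrier of 17.6 kcal/mol above the separated molecules, in electronic energy at ωB97M-V/def2-TZVP//B3LYP-D3(BJ)/def2-SVP in the gas phase. The blind forecast of 18.0 kcal/mol for the barrier in electronic energy above the separated molecules at ωB97M-V/def2-TZVP//B3LYP-D3(BJ)/def2-SVP in the gas phase turned out 0.4 kcal/mol too high, which counts as a hit.

Now the kinds of energy, one at a time. Zero-point energy is the vibrational energy that a molecule keeps even in its lowest vibrational state. Including it, the calculation arrives at a barrier of 19.1 kcal/mol above the separated molecules, in electronic energy with zero-point energy at ωB97M-V/def2-TZVP//B3LYP-D3(BJ)/def2-SVP in the gas phase. Enthalpy comes next, with a barrier of 18.5 kcal/mol above the separated molecules, in enthalpy at ωB97M-V/def2-TZVP//B3LYP-D3(BJ)/def2-SVP in the gas phase. Free energy then brings a barrier of 32.2 kcal/mol above the separated molecules, in free energy (harmonic, 1 atm) at ωB97M-V/def2-TZVP//B3LYP-D3(BJ)/def2-SVP in the gas phase. The low-mode treatment gives a barrier of 32.6 kcal/mol above the separated molecules, in free energy (low modes after Grimme, 1 atm) at ωB97M-V/def2-TZVP//B3LYP-D3(BJ)/def2-SVP in the gas phase. Changing the standard state gives a barrier of 30.3 kcal/mol above the separated molecules, in free energy (harmonic, 1 M) at ωB97M-V/def2-TZVP//B3LYP-D3(BJ)/def2-SVP in the gas phase. The same change on the low-mode value gives a barrier of 30.7 kcal/mol above the separated molecules, in free energy (low modes after Grimme, 1 M) at ωB97M-V/def2-TZVP//B3LYP-D3(BJ)/def2-SVP in the gas phase.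

Next question: where does the count start? The two partners can also be taken together as a complex at the reactant end of the path. From there the saddle point stands at a barrier of 21.4 kcal/mol above the complex of the two partners, in electronic energy at ωB97M-V/def2-TZVP//B3LYP-D3(BJ)/def2-SVP in the gas phase. Free energy from that complex gives a barrier of 25.6 kcal/mol above the complex of the two partners, in free energy (harmonic, 1 M) at ωB97M-V/def2-TZVP//B3LYP-D3(BJ)/def2-SVP in the gas phase.

Last, where the step leads.

The step has a reaction energy that comes to -31.1 kcal/mol between the separate, relaxed molecules of the two sides, in electronic energy at ωB97M-V/def2-TZVP//B3LYP-D3(BJ)/def2-SVP in the gas phase. The blind forecast of -33.0 kcal/mol for the reaction energy in electronic energy between the separate, relaxed molecules of the two sides at ωB97M-V/def2-TZVP//B3LYP-D3(BJ)/def2-SVP in the gas phase turned out 1.9 kcal/mol too low, which counts as a hit. The path has a reaction energy that comes to -23.2 kcal/mol between the minima at the two ends of the path, in electronic energy at ωB97M-V/def2-TZVP//B3LYP-D3(BJ)/def2-SVP in the gas phase. It also has a reaction energy that comes to -16.8 kcal/mol between the minima at the two ends of the path, in electronic energy at B3LYP-D3(BJ)/def2-SVP in the gas phase.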